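`CC[C:3](C)=[N+:9]=[N-:5].C/[CH:7]=[CH:2]\CC#N`

Five atoms make up the ring in which the bonds change: C3, N9 and N5 of `CC[C:3](C)=[N+:9]=[N-:5]`, and C7 and C2 of `C/[CH:7]=[CH:2]\CC#N`. C3 carries a methyl and an ethyl group. C7 carries a methyl group and C2 a cyanomethyl group, and these two stand on the same side of the double bond.

Which ends meet? Two pairings are open. One of them is drawn in `CC[C:3](C)=[N+:9]=[N-:5].C/[CH:7]=[CH:2]\CC#N>>CC[C@@:3]1(C)[N:9]=[N:5][C@H:7](C)[C@@H:2]1CC#N`, the reaction of path 4: C3-C2 and N5-C7 form. Path 3 makes the same two bonds and ends in `CC[C@:3]1(C)[N:9]=[N:5][C@H:7](C)[C@@H:2]1CC#N`, which differs from `CC[C@@:3]1(C)[N:9]=[N:5][C@H:7](C)[C@@H:2]1CC#N` in the arrangement at C3. Path 2 and path 1 take the other pairing: C3-C7 and N5-C2 form. Their products are `CC[C@@:3]1(C)[N:9]=[N:5][C@H:2](CC#N)[C@@H:7]1C` and `CC[C@@:3]1(C)[N:9]=[N:5][C@@H:2](CC#N)[C@H:7]1C`, which differ in the arrangement at C2 and C7. On all four paths, C2-C7 and C3-N9 each drop to a single bond.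

Four paths thus start from one pair of molecules. Throughout, bond orders are Wiberg bond orders in the IAO basis, at B3LYP-D3(BJ)/def2-SVP. How far has each new bond come at its transition state, what barrier does each path have, and do those barriers separate the paths?

Take path 4. Its optimised saddle point has 2.30 Å for C3-C2 and 2.22 Å for N5-C7 at the transition state of path 4. As for the progress of these bonds, C3-C2 stands at 35% of its change in bond order, and N5-C7 stands at 32% of its change in bond order. Which of the two has come further? At the transition state of path 4, C3-C2 and N5-C7 are about equally far along.

Path 3 closes the ring through the same pair of atoms, and its optimised structure has 2.30 Å for C3-C2 and 2.22 Å for N5-C7 at the transition state of path 3. C3-C2 stands at 35% of its change in bond order, and N5-C7 stands at 32% of its change in bond order. And here, which new bond has come further? C3-C2 and N5-C7 are about equally far along at the transition state of path 3.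

Now the other pairing. The saddle point of path 2 has C3-C7 measuring 2.26 Å at the transition state of path 2 and N5-C2 measuring 2.27 Å. C3-C7 stands at 36% of its change in bond order, and N5-C2 stands at 30% of its change in bond order.

Path 1 makes the same two bonds, and its saddle point shows 2.26 Å for C3-C7 and 2.26 Å for N5-C2 at the transition state of path 1. C3-C7 stands at 36% of its change in bond order, and N5-C2 stands at 30% of its change in bond order.

How high are the barriers? Unless the sentence names something else, read every energy as electronic energy at ωB97M-V/def2-TZVP on geometries from B3LYP-D3(BJ)/def2-SVP in the gas phase and every barrier as measured from the separated molecules. The calculation sets the four paths side by side, in rising order of the barrier in electronic energy above the separated molecules at ωB97M-V/def2-TZVP//B3LYP-D3(BJ)/def2-SVP in the gas phase: path 1, 11.0 kcal/mol, and path 2, 11.0 kcal/mol, and path 4, 11.3 kcal/mol, and path 3, 11.4 kcal/mol, about the same. Across the series there is a range of 0.4 kcal/mol between the lowest and the highest value of the barrier in electronic energy above the separated molecules at ωB97M-V/def2-TZVP//B3LYP-D3(BJ)/def2-SVP in the gas phase in the series.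

Can the two paths that join C3 to C7 be told apart? The barrier in electronic energy above the separated molecules at ωB97M-V/def2-TZVP//B3LYP-D3(BJ)/def2-SVP in the gas phase of path 1 and that of path 2 lie 0.0 kcal/mol apart, which counts as about the same. Path 2 and path 1 lie too close to name a winner. What of the paths with the other pairing? The barrier in electronic energy above the separated molecules at ωB97M-V/def2-TZVP//B3LYP-D3(BJ)/def2-SVP in the gas phase of path 4 and that of path 2 lie 0.3 kcal/mol apart, which counts as about the same. The remaining one goes the same way in the comparison with path 2: the barrier in electronic energy above the separated molecules at ωB97M-V/def2-TZVP//B3LYP-D3(BJ)/def2-SVP in the gas phase of path 2 and that of path 3 lie 0.4 kcal/mol apart, which counts as about the same.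

Where do the four saddle points stand on their paths? The transition state is early in all four paths.

What separates the two sides of each reaction in energy? For the four ring products, the calculation has them in rising order of the reaction energy in electronic energy between the separate, relaxed molecules of the two sides at ωB97M-V/def2-TZVP//B3LYP-D3(BJ)/def2-SVP in the gas phase: path 4, -42.9 kcal/mol, and path 2, -42.8 kcal/mol, and path 1, -42.7 kcal/mol, and path 3, -42.4 kcal/mol, about the same.

A second set of barriers stands beside the first. It holds a barrier of 7.2 kcal/mol in electronic energy above the separated molecules at B3LYP-D3(BJ)/def2-SVP in the gas phase on path 1 and a barrier of 7.1 kcal/mol in electronic energy above the separated molecules at B3LYP-D3(BJ)/def2-SVP in the gas phase on path 2. Next to these come a barrier of 7.8 kcal/mol in electronic energy above the separated molecules at B3LYP-D3(BJ)/def2-SVP in the gas phase on path 4 and a barrier of 7.9 kcal/mol in electronic energy above the separated molecules at B3LYP-D3(BJ)/def2-SVP in the gas phase on path 3.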